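One bond has to be made and two have to be broken in `O=[C:8]([CH:4]=[N+:1]=[N-:2])[CH2:7]c1ccncc1>>[N:2]#[N:1].O=[C:8]=[CH:4][CH2:7]c1ccncc1`: C7-C4 forms, C7-C8 breaks and C4-N1 breaks. In the same step C8-C4 rises to a double bond and N1-N2 becomes the triple bond of a dinitrogen molecule. The reactant, `[N-:2]=[N+:1]=[CH:4][C:8](=O)[CH2:7]c1ccncc1`, is a ketone with a diazo group on one side of its carbonyl and a methylene group bearing a pyridine ring on the other. Its carbonyl carbon is C8, which is double-bonded to the oxygen and singly bonded to the two carbons C4 and C7. C4 is the diazo carbon: it carries one hydrogen and a chain of two nitrogens, with N1 as the inner atom, formally positive, and N2 as the terminal atom, formally negative. C7 is the methylene carbon and carries two hydrogens. The remaining substituent of this methylene group is the pyridine ring. The ring is six-membered, holds one nitrogen, and is joined to the methylene group through the ring carbon opposite that nitrogen. It bears no other substituent. Two products stand on the right of the equation, and every atom of the reactant is found again in one of them. The first, `[N:2]#[N:1]`, consists of N1 and N2 alone. The second, `O=[C:8]=[CH:4][CH2:7]c1ccncc1`, is a ketene, and it holds all the remaining atoms. The oxygen stays on C8, and C4 keeps its hydrogen. The methylene group, with the pyridine ring still on it, stands on the former diazo carbon. The ring is drawn unchanged from reactant to product. Neither product carries a formal charge.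

56 reactions that we have computed ourselves make up a card of this reaction's class: each, as drawn, a Wolff rearrangement, each with a path that joins its two ends; all of them start from a diazoketone in which a primary carbon shifts (Wolff). At ωB97M-V/def2-TZVP//B3LYP-D3(BJ)/def2-SVP in the gas phase, all energies are electronic; a barrier counts from the minimum at the reactant end of the path. On the card the middle eight tenths of the barriers run from 33.0 kcal/mol to 36.1 kcal/mol, around a median of 34.0 kcal/mol. How far such an estimate carries, the members show: left out in turn and given the median of the others, they are missed by 1.0 kcal/mol on the mean; for 88% of them the estimate lies within two kcal/mol. Left out in its turn, this reaction is given 34.0 kcal/mol. The barrier from the calculation itself is 34.0 kcal/mol. Against the card's middle eight tenths this barrier lies inside the span. The estimate came out exactly right, to the tenth; the card's mean error is 1.0 kcal/mol. At the saddle point, for C7-C4 the card's middle eight tenths run from 2.20 Å to 2.24 Å, the card's estimate is 2.22 Å, the calculated length 2.23 Å; for C7-C8 the card's middle eight tenths run from 1.59 Å to 1.64 Å, the card's estimate is 1.60 Å, the calculated length 1.62 Å; for C4-N1 the card's middle eight tenths run from 2.11 Å to 2.23 Å, the card's estimate is 2.19 Å, the calculated length 2.15 Å. By how far its bonds have changed, this is an early transition state.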